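`F[C:6](=[CH2:4])/[C:1](Cl)=[CH:9]\[CH3:7]`

Here is the step as drawn, with the chlorine on C1 and the fluorine on C6: `F[C:6](=[CH2:4])/[C:1](Cl)=[CH:9]\[CH3:7]>>F/[C:6]([CH3:4])=[C:1](\Cl)[CH:9]=[CH2:7]`. The two carbons that trade the hydrogen are C7, a methyl carbon on C9, and C4, a methylene end on C6. The fluorine therefore sits next to the receiving end. The chlorine stands on C1, the middle carbon of the chain between C4 and C7. Neither halogen stands on C4 or C7. H7-C7 breaks and H7-C4 forms. In the drawn product, C7-C9 rises to a double bond, C1-C6 rises to a double bond, C9-C1 drops to a single bond and C6-C4 drops to a single bond.

As drawn, from left to right, this step is a [1,5]-sigmatropic hydrogen shift.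

The forecaster reasoned that the shift must break a strong carbon-hydrogen bond with the new one only partly formed. It thought the cyclic array would pay back only part of that cost. The forecaster expected the halogens to tune the barrier only slightly since neither stands on a carbon that exchanges the hydrogen. Fluorine on C6 might ease the climb a little, and chlorine on C1 should stay a spectator. On the energy of the two ends, the forecaster reasoned that fluorine would rather sit on a more substituted alkene carbon. It expected the product to be somewhat more stable than the reactant.

For the climb itself, what follows is electronic energy at ωB97M-V/def2-TZVP on geometries from B3LYP-D3(BJ)/def2-SVP in the gas phase, with each barrier counted from the reactant at its lowest located minimum, wherever nothing else is named. The step carries a barrier that comes to 38.9 kcal/mol in electronic energy above the reactant at its lowest located minimum at ωB97M-V/def2-TZVP//B3LYP-D3(BJ)/def2-SVP in the gas phase. The blind forecast of 35.0 kcal/mol for the barrier in electronic energy above the reactant at its lowest located minimum at ωB97M-V/def2-TZVP//B3LYP-D3(BJ)/def2-SVP in the gas phase turned out 3.9 kcal/mol too low.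

From where is the climb counted? That figure starts at the reactant's lowest minimum. Counted from the minimum at the reactant end of the path, the same saddle point has a barrier that comes to 38.8 kcal/mol in electronic energy above the minimum at the reactant end of the path at ωB97M-V/def2-TZVP//B3LYP-D3(BJ)/def2-SVP in the gas phase.

Next, the same structures go through other levels of theory. Side by side, one set of structures, the saddle point and the minima on both sides as optimised at B3LYP-D3(BJ)/def2-SVP, gives a barrier in electronic energy above the reactant at its lowest located minimum in the gas phase of 36.5 kcal/mol at B3LYP-D3(BJ)/def2-SVP, 36.9 kcal/mol at B3LYP-D3(BJ)/6-31G(d), 39.0 kcal/mol at M06-2X/6-31G(d), 34.7 kcal/mol at PBE0-D3(BJ)/def2-SVP and 38.9 kcal/mol at ωB97M-V/def2-TZVP. Read pair by pair, from B3LYP-D3(BJ)/def2-SVP to B3LYP-D3(BJ)/6-31G(d)//B3LYP-D3(BJ)/def2-SVP the barrier, counted from the reactant at its lowest located minimum, moves by 0.4 kcal/mol: the two values count as about the same; both barriers are in electronic energy in the gas phase. Next, from B3LYP-D3(BJ)/def2-SVP to M06-2X/6-31G(d)//B3LYP-D3(BJ)/def2-SVP the barrier, counted from the reactant at its lowest located minimum, rises by 2.5 kcal/mol; both barriers are in electronic energy in the gas phase. Then, from B3LYP-D3(BJ)/def2-SVP to PBE0-D3(BJ)/def2-SVP//B3LYP-D3(BJ)/def2-SVP the barrier, counted from the reactant at its lowest located minimum, falls by 1.8 kcal/mol; both barriers are in electronic energy in the gas phase.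

Two continuum models for each of two solvents come last. At B3LYP-D3(BJ)/def2-SVP, in electronic energy, a conductor-like polarizable continuum model of acetonitrile in place of the gas phase moves the barrier, counted from the reactant at its lowest located minimum, by 0.8 kcal/mol: the two values count as about the same. With the other model, at B3LYP-D3(BJ)/def2-SVP, in electronic energy, the SMD (solvation model based on density) continuum model of acetonitrile in place of the gas phase lowers the barrier, counted from the reactant at its lowest located minimum, by 1.1 kcal/mol. In the second solvent, at B3LYP-D3(BJ)/def2-SVP, in electronic energy, a conductor-like polarizable continuum model of toluene in place of the gas phase moves the barrier, counted from the reactant at its lowest located minimum, by 0.4 kcal/mol: the two values count as about the same. With its other model, at B3LYP-D3(BJ)/def2-SVP, in electronic energy, the SMD (solvation model based on density) continuum model of toluene in place of the gas phase moves the barrier, counted from the reactant at its lowest located minimum, by 0.6 kcal/mol: the two values count as about the same.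

That leaves the question of where the step leads. The step has a -2.3 kcal/mol reaction energy in electronic energy between the reactant and the product, each at its lowest located minimum at ωB97M-V/def2-TZVP//B3LYP-D3(BJ)/def2-SVP in the gas phase. The blind forecast of -3.0 kcal/mol for the reaction energy in electronic energy between the reactant and the product, each at its lowest located minimum at ωB97M-V/def2-TZVP//B3LYP-D3(BJ)/def2-SVP in the gas phase turned out 0.7 kcal/mol too low, which counts as a hit. The path shows a -0.3 kcal/mol reaction energy in electronic energy between the minima at the two ends of the path at ωB97M-V/def2-TZVP//B3LYP-D3(BJ)/def2-SVP in the gas phase. The same path also shows a -0.3 kcal/mol reaction energy in electronic energy between the minima at the two ends of the path at B3LYP-D3(BJ)/def2-SVP in the gas phase.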